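How high is the barrier to this ring closure, `Oc1ccc(cc1)[C@@H]([C@@H](c1ncc([c:1]c1)OC[CH:4]=[CH2:2])CC)CC>>c1cc(O)ccc1[C@@H]([C@H](CC)c1ncc2OC[C@H:4]([CH2:2])[c:1]2c1)CC`?

Let's read the left side of the drawing before any number comes in. C1 is a ring carbon that bears the radical and carries no hydrogen. One neighbour of C1 is a ring carbon with a hydrogen; the other neighbour bears the oxygen that links the allyl group. That oxygen is joined to a methylene group, and this methylene is joined to C4, which carries one hydrogen and is double-bonded to the terminal methylene carbon C2. The branched chain with the hydroxyphenyl group sits on a ring carbon that is no neighbour of C1. On the right side, C4 is joined to C1, so a ring closes through the oxygen, and C2 is a methylene carbon with the unpaired electron.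

What happens here is an attack of an aryl radical on an allyl group that makes a five-membered ring. One bond forms, C4-C1, and C2-C4 drops to a single bond.

How far apart are C4 and C1 in the transition structure, and how far has C2-C4 stretched? The calculation yields C4-C1 at 2.29 Å in the transition state, beside a C2-C4 length of 1.35 Å at the transition state. Set against that is C2-C4 at 1.32 Å at the path's reactant end. The ring-closed structure has C4-C1 of length 1.52 Å at the product end, with C2-C4 measuring 1.48 Å at the path's end.

How large is the barrier, and where does the step finish? For the energies, gas-phase electronic energy is meant, measured from the starting minimum. The neural network potential OrbMol v2 yielded both energies and geometries. This ring closure has a barrier of 3.3 kcal/mol. For the whole step the calculation shows a -32.6 kcal/mol reaction energy between the minima at either end. The barrier comes from a single starting conformer. The potential stands in for ωB97M-V in def2-TZVPD.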